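A: Start with what is drawn. The amino member is `C/[C:8](N)=[C:6](N)/[CH:3]=[CH:1]/N`, the hydroxy member `C/[C:8](O)=[C:6](N)/[CH:3]=[CH:1]/N`. Both are open chains of four reacting carbons, C8, C6, C3 and C1. C8 carries a methyl group and the group that varies, C6 an amino group, C1 another amino group, and C3 a hydrogen alone.

B: Where does the varied group sit relative to the bond changes?

A: Directly on a reacting end. C8-C1 forms, and that closes a ring of four atoms. C6-C8 drops to a single bond, C6-C3 rises to a double bond, and C3-C1 drops to a single bond. For the amino member the whole step is `C/[C:8](N)=[C:6](N)/[CH:3]=[CH:1]/N>>C[C:8]1(N)[CH:1](N)[CH:3]=[C:6]1N`.

B: What would one say about the two barriers from the structures alone?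

A: The forecaster reasoned that the group on C8 feeds its lone pair into the open diene, and that this conjugation would fade as C8 becomes saturated. It reasoned that the amino group is the stronger donor and would therefore have more to give up. The forecaster argued that two donor-enriched ends should repel as they approach, and that the amino-bearing end would suffer more. The forecaster judged the hydroxy group to be the smaller one, which should ease building the quaternary carbon.

B: Then we need energies. By what convention?

A: Throughout, energies are given in electronic energy at ωB97M-V/def2-TZVP//B3LYP-D3(BJ)/def2-SVP in the gas phase, unless something else is named, and a barrier is counted from the minimum at the reactant end of the path.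

B: And the gap between the members?

A: The calculation finds that the barrier in electronic energy above the minimum at the reactant end of the path at ωB97M-V/def2-TZVP//B3LYP-D3(BJ)/def2-SVP in the gas phase of the hydroxy member and that of the amino member lie 0.3 kcal/mol apart, which counts as about the same.

B: The group stands on C8. The bond to ask about is C8-C1. How long is it at each saddle point?

A: In the calculated geometries C8-C1 at the transition state of the amino member, 2.21 Å, and that bond at the transition state of the hydroxy member, 2.21 Å, are about the same.

B: Where along the path do those saddle points lie?

A: By the calculation, the transition state is central in both members.

B: Where does the step end in each case?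

A: For the two cyclobutenes, `CC1(N)C(N)=CC1N` and `CC1(O)C(N)=CC1N`, the calculation finds that the reaction energy in electronic energy between the minima at the two ends of the path at ωB97M-V/def2-TZVP//B3LYP-D3(BJ)/def2-SVP in the gas phase for the amino member, 6.3 kcal/mol, and that for the hydroxy member, 5.4 kcal/mol, are about the same.

B: What does the geometry's own method give for the climb?

A: It gives a barrier for the amino member of 37.9 kcal/mol in electronic energy above the minimum at the reactant end of the path at B3LYP-D3(BJ)/def2-SVP in the gas phase. For the other compound it gives a barrier for the hydroxy member of 37.9 kcal/mol in electronic energy above the minimum at the reactant end of the path at B3LYP-D3(BJ)/def2-SVP in the gas phase.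

B: That leaves the ranking of the two barriers.

A: On that ranking, the blind forecast that the hydroxy member would have the lower barrier does not hold: the barrier in electronic energy above the minimum at the reactant end of the path at ωB97M-V/def2-TZVP//B3LYP-D3(BJ)/def2-SVP in the gas phase for the amino member, 38.2 kcal/mol, and that for the hydroxy member, 38.5 kcal/mol, are about the same.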